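The reaction as drawn is `Fc1ccc(/C=C/C(/C=C/c2cc(c(cc2)OC[C:8]#[CH:1])OC)=O)c(F)c1.C1CCCCC1[N:4]=[N+:3]=[N-:2]>>[c:8]1([cH:1][n:4]([n:3][n:2]1)C1CCCCC1)COc1c(OC)cc(/C=C/C(/C=C/c2c(F)cc(F)cc2)=O)cc1`. On the left stands the substrate, a benzene ring with a methoxy group and, next to it, an ether oxygen. That oxygen carries a methylene group, and the methylene group carries the alkyne. C8 is the inner alkyne carbon and C1 the terminal one, which bears a hydrogen. The dienone chain on the same ring ends in a difluorophenyl ring. The other reactant is the cyclohexyl azide, with the cyclohexyl ring on N4, N3 in the middle and N2 at the terminus.

Which bonds must change? In the product C1 is bonded to N4 and C8 is bonded to N2, so two bonds form and a new ring closes. This is a cycloaddition of an azide to a terminal alkyne that gives the 1,4-triazole.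

How high should the barrier be? The forecaster saw the structures, the changing bonds, the method and what was asked, but no number. The forecaster reasoned that the barrier should come mainly from the cost of bending the near-linear azide and the linear alkyne. It judged that neither partner should be specially polarised. The forecaster thought the dienone, the aromatic rings and the fluorines should matter only through weak contacts between the reactants. It reasoned that these contacts should push the barrier slightly upward, since they should be partly lost at the transition state. The forecaster concluded with a single figure for the barrier.

How long should the new bonds be at the saddle point? The forecaster expected both to be long but clearly engaged. It reasoned that the terminal carbon C1 should approach closely and that N4 should carry the larger share of the azide's high-lying electron density, so C1-N4 should be the shorter bond. The forecaster reasoned that C8 should be more hindered by its substituent and that the terminal nitrogen N2 should bond later, so C8-N2 should be the longer bond.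

Now the energy. The origin of the geometries and energies is a neural network potential named OrbMol v2. The potential was built to copy ωB97M-V with def2-TZVPD. Energies and geometries both carry a correction from a small network taught on like steps at the potential's target DFT level. Throughout, energies are gas-phase electronic energy, measured from the complex of the two partners. The climb to the saddle point comes out as a 23.5 kcal/mol barrier. The blind forecast of 24.0 kcal/mol for the barrier was 0.5 kcal/mol too high. The barrier counts from a single conformer and arrangement of the partners, and a lower one may exist.

What does the whole step release? The computation shows a -70.6 kcal/mol reaction energy, from one end of the path to the other. The optimised product has C1-N4 at 1.35 Å at the path's end and a C8-N2 distance of 1.36 Å at the path's product end.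

GFN2-xTB yielded the Wiberg bond orders and the charges. How far have the bonds changed at the saddle point? The structure there has a bond order of 0.28 for C1-N4 in the transition state and a bond order of 0.27 for C8-N2. The bonds within the alkyne and the azide show a bond order of 2.58 for C1-C8, a bond order of 1.46 for N4-N3 and a bond order of 2.09 for N3-N2.

That leaves the distances across the two new bonds. The optimised saddle point has C1-N4 at 2.09 Å. The guess of 2.05 Å for C1-N4 lay 0.04 Å too short. The partner bond shows C8-N2 measuring 2.18 Å in the transition structure. The guess of 2.21 Å for C8-N2 was 0.03 Å too long.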